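Look at `C[CH:9](N)C[C:5](=O)[OH:2]` and ask yourself what you would think on seeing it lose water to give `C[C:9]1(N)C[C:5]1=O`. The forecaster thought at once of a cramped cyclic arrangement. It pictured C9, H9, O2 and C5 all lying close to one another while the hydrogen travels across.

Let us fix the bookkeeping from the drawing. C9 carries the methyl group, the amino group and H9. One methylene group away sits C5, the carbon of the acid group, which carries the hydroxyl oxygen O2. Which bonds must change? C9-H9 breaks and C5-O2 breaks. O2-H9 forms, which makes the water molecule, and C9-C5 forms, which closes a ring of three carbon atoms. The four reacting atoms make a ring of four at the transition state.

How did the forecaster go on from there? The forecaster reasoned that a hydrogen leaving a saturated carbon would find a poorly prepared acceptor in O2. It reasoned that no stabilized intermediate could share the cost, so the whole change should be paid for in one event. The forecaster argued that the three-membered ring with its carbonyl carbon would be costly to build, and it expected the barrier to be very high for that reason. The forecaster held that the amino and methyl groups on C9 would give only slight help. It thought that the hydroxyl group could leave as water only once H9 had arrived. The forecaster concluded that the transition state should sit late. You would then expect the ring bond to be already fairly short and the new bond from oxygen to hydrogen to be close to its final length.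

Now to the calculation, geometry to begin with. What do the four distances look like at the saddle point? The calculation gives 1.91 Å for C9-C5 and 1.13 Å for O2-H9 and 1.61 Å for C9-H9 and 1.84 Å for C5-O2 at the transition state. For a sense of scale on the two bonds being made, the calculation gives C9-C5 measuring 1.47 Å at the product end of the path and O2-H9 measuring 0.97 Å. The two bonds being given up start from C9-H9 measuring 1.10 Å at the reactant end of the path and C5-O2 measuring 1.35 Å.

Distances are one yardstick, and you also want to know how far each bond has changed. A word on terms: by bond order is meant the Wiberg bond order in the IAO basis, by charge the IAO charge, at B3LYP-D3(BJ)/def2-SVP. On that yardstick the calculation finds that C9-C5 has covered 40% of the way to its product bond order at the transition state, while O2-H9 has covered 60% of the way to its product bond order. For the two bonds being given up, C9-H9 has covered 72% of the way to its product bond order, and C5-O2 has covered 61% of the way to its product bond order. Across the set, the four forming and breaking bonds have made 58% of their change in bond order on average. As for the course of the path, the path has a single stage.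

What happens to the travelling hydrogen itself? The calculation gives H9 with a charge of 0.13 e at the reactant end of the path and then H9 with a charge of 0.31 e at the transition state.

Now you need an energy, and a convention comes with it: what follows is electronic energy at ωB97M-V/def2-TZVP on geometries from B3LYP-D3(BJ)/def2-SVP in the gas phase wherever nothing else is named, with each barrier counted from the minimum at the reactant end of the path. How high is the climb? The calculation gives a 100.6 kcal/mol barrier in electronic energy above the minimum at the reactant end of the path at ωB97M-V/def2-TZVP//B3LYP-D3(BJ)/def2-SVP in the gas phase. Across the whole step it gives a reaction energy of 56.0 kcal/mol in electronic energy between the minima at the two ends of the path at ωB97M-V/def2-TZVP//B3LYP-D3(BJ)/def2-SVP in the gas phase.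

Let us go through the guesses one at a time. On the height of the climb, the blind forecast of 85.0 kcal/mol for the barrier in electronic energy above the minimum at the reactant end of the path at ωB97M-V/def2-TZVP//B3LYP-D3(BJ)/def2-SVP in the gas phase came out 15.6 kcal/mol too low. On where the saddle point sits along the path, the blind forecast that the transition state would be late does not hold: this is a central transition state. On the ring bond, the blind forecast of 2.05 Å for C9-C5 at the transition state came out 0.14 Å too long, which counts as a hit. On the bond that makes the water molecule, the forecast of 1.25 Å for O2-H9 came out 0.12 Å too long, which counts as a hit.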